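What do the drawn structures say before any energy is asked for? In `CC(C)C[C@H:7]([CH:4]=[CH2:8])[O:2][C:5](C)=[CH2:1]` the carbon C7 carries three things: an isobutyl group, the vinyl group made of C4 and C8, and the oxygen O2. O2 in turn is bonded to C5, which bears a methyl group and the terminal methylene C1. The product `CC(C)C/[CH:7]=[CH:4]\[CH2:8][CH2:1][C:5](C)=[O:2]` is a methyl ketone with an alkene in the chain.

Which bonds have to change to get from one to the other? C1-C8 forms and O2-C7 breaks. C5-O2 rises to a double bond, and so does C7-C4. C1-C5 drops to a single bond, and C4-C8 does likewise. At the saddle point the reacting atoms form a ring of six atoms, in a boat shape. That saddle point and the minima on both sides were optimised at B3LYP-D3(BJ)/def2-SVP in the gas phase; every other level is a single point on those structures.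

How high is the barrier, and how does the number depend on the level that is named with it? A convention comes before any number: energies are given in electronic energy at B3LYP-D3(BJ)/def2-SVP in the gas phase, unless something else is named, and a barrier is counted from the reactant at its lowest located minimum. At the level of the geometry itself the calculation finds a 29.3 kcal/mol barrier in electronic energy above the reactant at its lowest located minimum at B3LYP-D3(BJ)/def2-SVP in the gas phase. What does the step return on the way to the ketone? The same level yields a -19.6 kcal/mol reaction energy in electronic energy between the separate, relaxed molecules of the two sides at B3LYP-D3(BJ)/def2-SVP in the gas phase.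

What does a second level with the same basis set make of these structures? The single points come out as a 32.5 kcal/mol barrier in electronic energy above the reactant at its lowest located minimum at PBE0-D3(BJ)/def2-SVP//B3LYP-D3(BJ)/def2-SVP in the gas phase. Against the starting level, going from B3LYP-D3(BJ)/def2-SVP to PBE0-D3(BJ)/def2-SVP//B3LYP-D3(BJ)/def2-SVP, in electronic energy in the gas phase, raises the barrier, counted from the reactant at its lowest located minimum, by 3.2 kcal/mol. For the two sides of the step this level has a -21.1 kcal/mol reaction energy in electronic energy between the separate, relaxed molecules of the two sides at PBE0-D3(BJ)/def2-SVP//B3LYP-D3(BJ)/def2-SVP in the gas phase.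

And the third level, which differs in both parts of its name? Here the computed value is a 35.4 kcal/mol barrier in electronic energy above the reactant at its lowest located minimum at ωB97X-D/def2-TZVP//B3LYP-D3(BJ)/def2-SVP in the gas phase. The two sides are separated by a -20.6 kcal/mol reaction energy in electronic energy between the separate, relaxed molecules of the two sides at ωB97X-D/def2-TZVP//B3LYP-D3(BJ)/def2-SVP in the gas phase. As for the shift, going from B3LYP-D3(BJ)/def2-SVP to ωB97X-D/def2-TZVP//B3LYP-D3(BJ)/def2-SVP, in electronic energy in the gas phase, raises the barrier, counted from the reactant at its lowest located minimum, by 6.2 kcal/mol.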